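Read the starting molecule `C[C:4]([N:8]=[C:6]=O)=[C:7](C)C` from its atoms outward. C4 and C7 are joined by a double bond. C7 carries two methyl groups; C4 carries one methyl group and the nitrogen N8. N8 is doubly bonded to C6, and C6 is doubly bonded to an oxygen atom.

What has to change to reach `C[C:4]1=[N:8][C:6](=O)[C:7]1(C)C`? C6 and C7 are unbonded in the reactant and bonded in the product, so C7-C6 forms. C4-C7 drops to a single bond. C4-N8 rises to a double bond. N8-C6 drops to a single bond. The oxygen atom stays doubly bonded to C6, and the three methyl groups stay where they were. In the product C7 bears four carbon neighbours.

What shape does the saddle point take? The chain C7, C4, N8, C6 has to bring its two ends within reach of each other, and at the transition state the reacting atoms form a ring of four atoms.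

Where do the geometries come from? The saddle point and the minima on both sides of it were optimised at B3LYP-D3(BJ)/def2-SVP in the gas phase. Every other level named below is a single point on those geometries.

Before any energy enters, the convention: energies are given in electronic energy at B3LYP-D3(BJ)/def2-SVP in the gas phase, unless something else is named, and a barrier is counted from the minimum at the reactant end of the path.

Several things are now open. How does the barrier respond when the dispersion term is taken away? What happens to it on going to each of the two other levels? How high is it at each level?

The dispersion term comes first, and at B3LYP-D3(BJ)/def2-SVP, in electronic energy, the D3(BJ) dispersion term moves the barrier, counted from the minimum at the reactant end of the path, by 0.2 kcal/mol, which counts as about the same.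

Next comes the change to another level with another basis set. The calculation gives that in electronic energy in the gas phase, the change from B3LYP-D3(BJ)/def2-SVP to M06-2X/def2-TZVP//B3LYP-D3(BJ)/def2-SVP lowers the barrier, counted from the minimum at the reactant end of the path, by 1.6 kcal/mol.

The remaining level is treated the same way. Here the calculation gives that in electronic energy in the gas phase, the change from B3LYP-D3(BJ)/def2-SVP to ωB97M-V/def2-TZVP//B3LYP-D3(BJ)/def2-SVP lowers the barrier, counted from the minimum at the reactant end of the path, by 4.9 kcal/mol.

With the shifts told, how high is the barrier itself at each level? According to the calculation, on the geometries optimised at B3LYP-D3(BJ)/def2-SVP, the saddle point's and those of the minima on both sides, the barrier in electronic energy above the minimum at the reactant end of the path in the gas phase comes to 45.5 kcal/mol at B3LYP-D3(BJ)/def2-SVP, 45.7 kcal/mol at B3LYP/def2-SVP, 43.9 kcal/mol at M06-2X/def2-TZVP and 40.6 kcal/mol at ωB97M-V/def2-TZVP.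

One question is left: where does the four-membered product lie relative to the open-chain reactant? At the geometry's own level the calculation gives a reaction energy in electronic energy between the minima at the two ends of the path at B3LYP-D3(BJ)/def2-SVP in the gas phase that comes to 19.2 kcal/mol.

With the dispersion term removed, it gives a reaction energy in electronic energy between the minima at the two ends of the path at B3LYP/def2-SVP//B3LYP-D3(BJ)/def2-SVP in the gas phase that comes to 19.1 kcal/mol.

The next level yields a reaction energy in electronic energy between the minima at the two ends of the path at M06-2X/def2-TZVP//B3LYP-D3(BJ)/def2-SVP in the gas phase that comes to 15.8 kcal/mol.

The remaining level yields a reaction energy in electronic energy between the minima at the two ends of the path at ωB97M-V/def2-TZVP//B3LYP-D3(BJ)/def2-SVP in the gas phase that comes to 11.3 kcal/mol.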